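What the forecaster had to work with: the structures, the bonds that change, the level and the medium, and nothing else. It saw no number from the calculation. The drawing it had: `CC(=O)c1ccc(-[c:1]2[n:6][s:9][c:2](=O)[o:5]2)cc1>>CC(=O)c1ccc([C:1]#[N+:6][S-:9])cc1.O=[C:2]=[O:5]`. The step drawn here, read from left to right, is a loss of carbon dioxide from a 1,3,4-oxathiazol-2-one to a nitrile sulfide. Reading the structures, the five-membered ring runs C1, N6, S9, C2, O5 and back to C1. C1 carries the aryl ring, which has an acetyl group in the para position, and C2 is the carbonyl carbon. C1-O5 breaks and S9-C2 breaks, so the ring opens into two fragments. C2 and O5 leave as carbon dioxide, and C1, N6 and S9 stay on the aryl ring as the nitrile sulfide, with C1 and N6 triply bonded.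

The forecaster reasoned that S9-C2 was the weaker and longer of the two bonds. One would expect the carbon-oxygen bond in the ring to be the stronger and shorter one. At the transition state S9-C2 should be stretched far past its resting length, while C1-O5 should be only moderately elongated. The forecaster concluded that one bond largely broken and the other only partly would give a central transition state, neither reactant-like nor product-like. The forecaster reasoned that ring fragmentations expelling carbon dioxide needed forcing thermal conditions, and it inferred a barrier to match.

Now the calculation, starting at the saddle point, which has a single imaginary frequency of 415i cm-1. The path has a single stage. On the carbon-oxygen side the optimised structures give C1-O5 measuring 1.37 Å at the reactant end of the path and C1-O5 measuring 2.04 Å at the transition state. The forecast of 1.85 Å for C1-O5 came out 0.19 Å too short. Sulfur's bond to the carbonyl carbon comes with S9-C2 measuring 1.79 Å at the reactant end of the path and S9-C2 measuring 2.21 Å at the transition state. The forecast of 2.35 Å for S9-C2 came out 0.14 Å too long, which counts as a hit.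

How far have the two breaking bonds travelled in bond order? The charges are IAO charges and the bond orders are of Wiberg's kind, in the IAO basis, at B3LYP-D3(BJ)/def2-SVP. The transition state has a C1-O5 bond order of 0.27 at the transition state and an S9-C2 bond order of 0.51. C1-O5 has covered 74% of the way to its product bond order, and S9-C2 has covered 51% of the way to its product bond order. The forecast that S9-C2 would be the more broken bond does not hold: C1-O5 is further along. The two breaking bonds have made 62% of their change in bond order on average. As to the look of the transition state, the blind forecast that the transition state would be central does not hold: this is a late transition state. Of the stretching of the two breaking bonds in the imaginary mode, C1-O5 makes up 58%. Elsewhere in the ring, the transition state shows a C1-N6 bond order of 2.21 at the transition state and a C2-O5 bond order of 1.55. The charges are worth a look on two atoms. Sulfur goes with a charge of 0.36 e on S9 at the reactant end of the path and a charge of 0.11 e on S9 at the transition state. The ring oxygen has a charge of -0.30 e on O5 at the reactant end of the path and a charge of -0.43 e on O5 at the transition state.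

Next the energies. For these, the level is ωB97M-V/def2-TZVP//B3LYP-D3(BJ)/def2-SVP in the gas phase and the energies are given in free energy (low modes after Grimme, 1 atm), unless something else is named; a barrier is counted from the minimum at the reactant end of the path. The step comes with a reaction energy of 13.3 kcal/mol in free energy (low modes after Grimme, 1 atm) between the minima at the two ends of the path at ωB97M-V/def2-TZVP//B3LYP-D3(BJ)/def2-SVP in the gas phase. How high is the climb to the saddle point? With the saddle point and the minima on both sides kept as optimised at B3LYP-D3(BJ)/def2-SVP, the barrier in free energy (low modes after Grimme, 1 atm) above the minimum at the reactant end of the path in the gas phase comes to 31.2 kcal/mol at B3LYP-D3(BJ)/def2-SVP, 38.1 kcal/mol at M06-2X/def2-TZVP, 37.4 kcal/mol at PBE0-D3(BJ)/def2-SVP, 38.6 kcal/mol at ωB97X-D/def2-TZVP and 39.2 kcal/mol at ωB97M-V/def2-TZVP. The blind forecast of 32.0 kcal/mol for the barrier in free energy (low modes after Grimme, 1 atm) above the minimum at the reactant end of the path at ωB97M-V/def2-TZVP//B3LYP-D3(BJ)/def2-SVP in the gas phase came out 7.2 kcal/mol too low.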